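`C[C:8]#[C:4][CH2:2][O:3][S@:7](=O)c1ccccc1F`

The bonds to be made and broken are C8-S7, which forms, and C2-O3, which breaks, in `C[C:8]#[C:4][CH2:2][O:3][S@:7](=O)c1ccccc1F>>C[C:8](=[C:4]=[CH2:2])[S:7](=O)(c1ccccc1F)=[O:3]`. The step drawn here, read from left to right, is a [2,3] rearrangement of a propargyl sulfinate to an allenyl sulfone. In the reactant, O3 links the methylene carbon C2 to the sulfur S7, which also carries a doubly bonded oxygen and the fluorophenyl ring. C2 is attached to the alkyne carbon C4, and the other alkyne carbon, C8, bears the methyl group. In the product, S7 is bonded to C8 and carries two doubly bonded oxygens, and the carbon chain is an allene with a methylene end. C4-C2 rises to a double bond and O3-S7 rises to a double bond. C8-C4 is drawn triple in the reactant and double in the product. At the saddle point the reacting atoms C8, C4, C2, O3 and S7 form a ring of five atoms.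

The saddle point and the minima on both sides were optimised at B3LYP-D3(BJ)/def2-SVP in the gas phase, and every other level here is a single point on those structures. How high is the barrier at the level of the optimisation? What does each of the other levels give, and how far does each value lie from the first? Energies are given in electronic energy at B3LYP-D3(BJ)/def2-SVP in the gas phase and a barrier is counted from the reactant at its lowest located minimum, unless something else is named. For the optimised saddle point the calculation gives a barrier of 37.3 kcal/mol above the reactant at its lowest located minimum, in electronic energy at B3LYP-D3(BJ)/def2-SVP in the gas phase. The first single point keeps the basis set and has a barrier of 36.7 kcal/mol above the reactant at its lowest located minimum, in electronic energy at B3LYP/def2-SVP//B3LYP-D3(BJ)/def2-SVP in the gas phase. A change of basis set gives a barrier of 34.3 kcal/mol above the reactant at its lowest located minimum, in electronic energy at B3LYP-D3(BJ)/6-31G(d)//B3LYP-D3(BJ)/def2-SVP in the gas phase. A second change of basis set gives a barrier of 30.4 kcal/mol above the reactant at its lowest located minimum, in electronic energy at B3LYP-D3(BJ)/def2-TZVP//B3LYP-D3(BJ)/def2-SVP in the gas phase. The remaining two levels each change functional and basis set: one has a barrier of 41.5 kcal/mol above the reactant at its lowest located minimum, in electronic energy at M06-2X/6-31G(d)//B3LYP-D3(BJ)/def2-SVP in the gas phase, and the other has a barrier of 35.3 kcal/mol above the reactant at its lowest located minimum, in electronic energy at ωB97X-D/def2-TZVP//B3LYP-D3(BJ)/def2-SVP in the gas phase.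

Now the reaction energies, level by level in the same order. The level of the optimisation has a reaction energy of 3.8 kcal/mol between the reactant and the product, each at its lowest located minimum, in electronic energy at B3LYP-D3(BJ)/def2-SVP in the gas phase. The single point that keeps the basis set has a reaction energy of 4.0 kcal/mol between the reactant and the product, each at its lowest located minimum, in electronic energy at B3LYP/def2-SVP//B3LYP-D3(BJ)/def2-SVP in the gas phase. The two changes of basis set give a reaction energy of -0.9 kcal/mol between the reactant and the product, each at its lowest located minimum, in electronic energy at B3LYP-D3(BJ)/6-31G(d)//B3LYP-D3(BJ)/def2-SVP in the gas phase and a reaction energy of -10.1 kcal/mol between the reactant and the product, each at its lowest located minimum, in electronic energy at B3LYP-D3(BJ)/def2-TZVP//B3LYP-D3(BJ)/def2-SVP in the gas phase. The remaining two levels give a reaction energy of 3.0 kcal/mol between the reactant and the product, each at its lowest located minimum, in electronic energy at M06-2X/6-31G(d)//B3LYP-D3(BJ)/def2-SVP in the gas phase and a reaction energy of -10.3 kcal/mol between the reactant and the product, each at its lowest located minimum, in electronic energy at ωB97X-D/def2-TZVP//B3LYP-D3(BJ)/def2-SVP in the gas phase.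

What separates each barrier from that of the optimisation level? The series starts again with the level that keeps the basis set: in electronic energy in the gas phase, the change from B3LYP-D3(BJ)/def2-SVP to B3LYP/def2-SVP//B3LYP-D3(BJ)/def2-SVP moves the barrier, counted from the reactant at its lowest located minimum, by 0.6 kcal/mol: the two values count as about the same. For the first change of basis set, in electronic energy in the gas phase, the change from B3LYP-D3(BJ)/def2-SVP to B3LYP-D3(BJ)/6-31G(d)//B3LYP-D3(BJ)/def2-SVP lowers the barrier, counted from the reactant at its lowest located minimum, by 3.0 kcal/mol. For the second, in electronic energy in the gas phase, the change from B3LYP-D3(BJ)/def2-SVP to B3LYP-D3(BJ)/def2-TZVP//B3LYP-D3(BJ)/def2-SVP lowers the barrier, counted from the reactant at its lowest located minimum, by 6.9 kcal/mol. The two levels that change functional and basis set close the series. For the first of them, in electronic energy in the gas phase, the change from B3LYP-D3(BJ)/def2-SVP to M06-2X/6-31G(d)//B3LYP-D3(BJ)/def2-SVP raises the barrier, counted from the reactant at its lowest located minimum, by 4.2 kcal/mol. For the other, in electronic energy in the gas phase, the change from B3LYP-D3(BJ)/def2-SVP to ωB97X-D/def2-TZVP//B3LYP-D3(BJ)/def2-SVP lowers the barrier, counted from the reactant at its lowest located minimum, by 2.0 kcal/mol.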